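In `CC[C:9]1=[C:5](Cl)[CH2:8][C:2](=[O:4])[CH2:1]1>>CC[C:9]([C:5](Cl)=[CH2:8])=[CH2:1].[C-:2]#[O+:4]`, the carbonyl carbon C2 stands between two methylene carbons, C1 and C8. The ketone on the left is a five-membered ring. C5, next to C8, carries the chlorine; C9, next to C1, carries the ethyl group; and C5 and C9 share the ring's double bond. On the right stand the diene and carbon monoxide.

Read across the arrow, the bonds C1-C2 and C8-C2 break, and C2 departs with O4. The C5-C9 bond drops to a single bond, while C8-C5 and C9-C1 each rise to a double bond. The C2-O4 bond is drawn as a triple bond on the right. The ethyl group and the chlorine stay where they are, on C9 and C5.

The step drawn here, read from left to right, is a cheletropic loss of carbon monoxide from a cyclic ketone to a diene.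

How high is the saddle point of this step? From which minimum is its height taken? How does the number respond to a change of level and to a surrounding continuum? And where does the step end in energy?

What follows is electronic energy at ωB97M-V/def2-TZVP on geometries from B3LYP-D3(BJ)/def2-SVP in the gas phase wherever nothing else is named, with each barrier counted from the reactant at its lowest located minimum. For this step the calculation finds a barrier of 57.8 kcal/mol in electronic energy above the reactant at its lowest located minimum at ωB97M-V/def2-TZVP//B3LYP-D3(BJ)/def2-SVP in the gas phase.

The left side holds one molecule, so there are no two partners to separate and no complex to consider. The path has a starting point of its own, however: the minimum reached at its reactant end. The step then shows a barrier of 57.8 kcal/mol in electronic energy above the minimum at the reactant end of the path at ωB97M-V/def2-TZVP//B3LYP-D3(BJ)/def2-SVP in the gas phase.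

The structures can stay fixed while the energy is evaluated by other methods. Side by side, with the saddle point and the minima on both sides kept as optimised at B3LYP-D3(BJ)/def2-SVP, the barrier in electronic energy above the reactant at its lowest located minimum in the gas phase comes to 55.3 kcal/mol at B3LYP-D3(BJ)/def2-SVP, 62.7 kcal/mol at PBE0-D3(BJ)/def2-SVP, 64.1 kcal/mol at ωB97X-D/def2-SVP and 57.8 kcal/mol at ωB97M-V/def2-TZVP. Two shifts are worth stating against the level of the geometries. In electronic energy in the gas phase, the change from B3LYP-D3(BJ)/def2-SVP to PBE0-D3(BJ)/def2-SVP//B3LYP-D3(BJ)/def2-SVP raises the barrier, counted from the reactant at its lowest located minimum, by 7.4 kcal/mol. Next, in electronic energy in the gas phase, the change from B3LYP-D3(BJ)/def2-SVP to ωB97X-D/def2-SVP//B3LYP-D3(BJ)/def2-SVP raises the barrier, counted from the reactant at its lowest located minimum, by 8.8 kcal/mol.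

There remains the continuum around the molecule, with two models for each of two solvents. Going from the gas phase to a conductor-like polarizable continuum model of acetonitrile at B3LYP-D3(BJ)/def2-SVP, in electronic energy, raises the barrier, counted from the reactant at its lowest located minimum, by 2.1 kcal/mol, and going from the gas phase to the SMD (solvation model based on density) continuum model of acetonitrile at B3LYP-D3(BJ)/def2-SVP, in electronic energy, raises the barrier, counted from the reactant at its lowest located minimum, by 4.3 kcal/mol. For the other solvent, going from the gas phase to a conductor-like polarizable continuum model of toluene at B3LYP-D3(BJ)/def2-SVP, in electronic energy, raises the barrier, counted from the reactant at its lowest located minimum, by 1.2 kcal/mol, and going from the gas phase to the SMD (solvation model based on density) continuum model of toluene at B3LYP-D3(BJ)/def2-SVP, in electronic energy, raises the barrier, counted from the reactant at its lowest located minimum, by 3.4 kcal/mol.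

Where, then, does the step lead? The path closes with a reaction energy in electronic energy between the minima at the two ends of the path at B3LYP-D3(BJ)/def2-SVP in the gas phase that comes to 30.1 kcal/mol. Beside it stands a reaction energy in electronic energy between the minima at the two ends of the path at ωB97M-V/def2-TZVP//B3LYP-D3(BJ)/def2-SVP in the gas phase that comes to 25.6 kcal/mol.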